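`N#C[C:5]1([N+:1](=[O:8])[O-:4])CC[CH2:6]1`

On a cyclobutane ring, C5 carries both a cyano group and a nitro group, and next to it C6 is a ring methylene carbon, one of whose hydrogens is named H6: `N#C[C:5]1([N+:1](=[O:8])[O-:4])CC[CH2:6]1>>N#C[C:5]1=[CH:6]CC1.[N:1](=[O:8])[OH:4]`. As drawn, from left to right, this step is a five-centre loss of nitrous acid from a nitroalkane. In the nitro group, N1 bears a formal positive charge, O8 is drawn double to N1, and O4 is drawn single to N1 with a formal negative charge. That negative oxygen is the atom that takes the hydrogen: H6-C6 breaks and H6-O4 forms. C5-N1 breaks, which parts the nitrogen from the ring. C6-C5 rises to a double bond. The alkene `N#C[C:5]1=[CH:6]CC1` has C5 bearing the cyano group and C6 a single hydrogen, and the other product, `[O:8]=[N:1][OH:4]`, has the former H6 on O4. Electronic energies in the gas phase, barriers from the reactant at its lowest located minimum; both levels on geometries from B3LYP-D3(BJ)/def2-SVP. From B3LYP-D3(BJ)/def2-SVP to ωB97M-V/def2-TZVP this step's barrier goes from 44.1 kcal/mol to 49.0 kcal/mol: by +4.9 kcal/mol. In its class 94 steps are computed alike, median move +3.1 kcal/mol; eight of ten of those steps lie between +2.5 kcal/mol and +4.5 kcal/mol: this step lies over the upper end of that span. The ωB97M-V/def2-TZVP barrier of a next step computed alike is estimated from its B3LYP-D3(BJ)/def2-SVP barrier by adding the class's median, and 1.4 kcal/mol is the allowance: of the steps counted, eight of ten or more bear that out. With nothing added this step's barriers at B3LYP-D3(BJ)/def2-SVP and at ωB97M-V/def2-TZVP lie 4.9 kcal/mol apart; the sum with the median is 47.2 kcal/mol, 1.8 kcal/mol the distance left: outside the allowance. None of the 94 steps counted is this step.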